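The reactant `[H]/[N:9]=[C:1](\[CH:3]=[C:5](\N)[C:8](N)=[O:6])[CH2:2]O` is an open chain. The imine carbon C1 carries the imine nitrogen N9, the hydroxymethyl carbon C2 and the vinylic carbon C3. C3 is doubly bonded to C5, which bears an amino group and the amide carbon C8. C8 in turn carries its own amino group and the carbonyl oxygen O6. In the product `N[C:8]1([CH2:2]O)[O:6][C:5]1(N)[CH:3]=[C:1]=[NH:9]` the hydroxymethyl group stands on C8, and C5, O6 and C8 make up a three-membered ring. Three changes are drawn between the two structures: C2-C1 breaks, C2-C8 forms, and C5-O6 forms. C1 keeps only C3 and N9 as neighbours and becomes the middle atom of a cumulated unit. The reacting atoms C1, C2, C8, O6, C5 and C3 form a ring of six atoms in the transition state.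

The forecaster reasoned that C2 would have to loosen from C1 before it could reach C8 across the chain. It reasoned that C1 would refill itself from the double bond between C3 and C5, and that O6 would be pushed out of its carbonyl bond as C2 adds to C8. Closure of the three-membered ring was therefore expected to be the final consequence of the electron shift, so that the path should pass a single saddle point in two discernible stages. The forecaster judged the product to be much less stable than the conjugated reactant, and it concluded that the saddle point should lie toward the product side. The forecaster thought the hydroxymethyl group a poor migrating group, so the barrier should be very high.

Two conventions come before the numbers: by bond order is meant the Wiberg bond order in the IAO basis, and barriers are counted from the minimum at the reactant end of the path; unless something else is named they are given in electronic energy, in the gas phase, at B3LYP-D3(BJ)/def2-SVP. The place to look at on the path is the top of the energy profile, where the migrating carbon C2 stands between its old and its new partner. The calculation gives the following there: 28% into the stretch of the path in which the bonds change, the electronic energy at B3LYP-D3(BJ)/def2-SVP in the gas phase stands at 92.3 kcal/mol above the minimum at the reactant end of the path; C2-C8 is 2.07 Å long (bond order 0.44), C5-O6 is 2.33 Å long (0.11), C2-C1 is 2.45 Å long (0.21). The climb comes out as a barrier of 92.3 kcal/mol in electronic energy above the minimum at the reactant end of the path at B3LYP-D3(BJ)/def2-SVP in the gas phase. A single-point energy on the same geometry yields a barrier of 93.8 kcal/mol in electronic energy above the minimum at the reactant end of the path at ωB97M-V/def2-TZVP//B3LYP-D3(BJ)/def2-SVP in the gas phase. On the height of the barrier, the blind forecast of 64.0 kcal/mol for the barrier in electronic energy above the minimum at the reactant end of the path at B3LYP-D3(BJ)/def2-SVP in the gas phase came out 28.3 kcal/mol too low. On the position of the saddle point, the blind forecast that the transition state would be late does not hold: judged by how far the bond changes have come, the transition state is central.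

What remains to be followed beyond the top is the oxygen O6 and its distance to C5, beside the two bonds of the migrating carbon. The calculation places a second point on the way to the product: 75% into the stretch of the path in which the bonds change, the electronic energy at B3LYP-D3(BJ)/def2-SVP in the gas phase stands at 59.2 kcal/mol above the minimum at the reactant end of the path; C2-C8 is 1.55 Å long (bond order 0.93), C5-O6 is 2.02 Å long (0.35), C2-C1 is 3.10 Å long (0.00). As for the sequence of migration and ring closure, along the path C2-C8 changes before C5-O6, and along the path C5-O6 lags behind C2-C1. On the two bonds of C2 itself, the blind forecast that C2-C1 would change before C2-C8 along the path has the numbers leaning in its favour: they put C2-C1 ahead, though not by enough on every measure for a firm call. On the shape of the path as a whole, the forecast that the path would run in two stages holds: the path runs in two stages through a single transition state, with no minimum between them.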